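`COc1cccc[c:7]1[O:6][C:8](SC)=[S:3]`

Both reactions share one skeleton and one bond change. An aromatic ring carries the oxygen O6 on its carbon C7; O6 is bound to C8, and C8 bears a methylthio group and a double bond to the sulfur S3. The methoxy member shows the whole event as drawn: `COc1cccc[c:7]1[O:6][C:8](SC)=[S:3]>>COc1cccc[c:7]1[S:3][C:8](SC)=[O:6]`. The aryl group moves from oxygen to sulfur: C7-S3 forms and C7-O6 breaks in the same step. In the drawing, O6-C8 rises to a double bond and C8-S3 drops to a single bond, and the methylthio group stays on C8.

The second reaction starts from `CS[C:8](=[S:3])[O:6][c:7]1ccccc1C1OCCO1`, and its reacting atoms carry the same labels. One group is exchanged: the methoxy group of `COc1cccc[c:7]1[O:6][C:8](=[S:3])SC` gives way to a 1,3-dioxolan-2-yl group. The methoxy group is attached through its oxygen, the other through a ring carbon that stands between two oxygens. Neither group sits on a reacting atom. Each stands on the ring carbon directly beside C7, the carbon that exchanges oxygen for sulfur.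

Three questions open up. What does the exchange do to the barrier? Does it touch the bond that breaks at C7, the bond that forms there, or both? And where does each reaction end?

Unless something else is named, an energy here is an electronic energy at ωB97M-V/def2-TZVP on geometries from B3LYP-D3(BJ)/def2-SVP in the gas phase and a barrier is counted from the reactant at its lowest located minimum. For the exchange of the group, the calculation finds that from the methoxy member to the 1,3-dioxolan-2-yl member the barrier in electronic energy above the reactant at its lowest located minimum at ωB97M-V/def2-TZVP//B3LYP-D3(BJ)/def2-SVP in the gas phase goes down by 1.2 kcal/mol, from 43.1 kcal/mol to 41.9 kcal/mol.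

Attention then turns to each transition state. The bond orders are of Wiberg's kind, in the IAO basis, at B3LYP-D3(BJ)/def2-SVP. The group stands beside C7, and C7-O6 is the bond to inspect, then C7-S3, the forming bond. Comparing the members on these two bonds, the two members are about the same in the C7-S3 distance, the C7-O6 distance, the share of its change in bond order that C7-S3 has made and the share of its change in bond order that C7-O6 has made, all at the transition state. Set against each other, C7-O6 and C7-S3 are about equally far along at the transition state of the 1,3-dioxolan-2-yl member. As for the position along the path, the transition state is central in both members.

Both products hold the aryl group on S3 and a carbon-oxygen double bond at C8. At that end of the path, the reaction energy in electronic energy between the reactant and the product, each at its lowest located minimum at ωB97M-V/def2-TZVP//B3LYP-D3(BJ)/def2-SVP in the gas phase for the 1,3-dioxolan-2-yl member, -13.8 kcal/mol, is higher than that for the methoxy member, -15.3 kcal/mol.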